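In `C1C[N+:1]([O-:7])=[CH:2]C1` the oxygen O7 stands on N1, N1 carries a formal positive charge and O7 a formal negative charge, and N1 is joined by a double bond to C2 within a five-membered ring. C2 bears one hydrogen and a ring methylene group, and N1 bears another ring methylene group. In `FC(F)(F)[N:4]=[CH2:9]` a trifluoromethyl group stands on N4, and N4 is joined by a double bond to C9, a methylene end with two hydrogens. The step as drawn is `C1C[N+:1]([O-:7])=[CH:2]C1.FC(F)(F)[N:4]=[CH2:9]>>FC(F)(F)[N:4]1[C@@H:2]2CCC[N:1]2[O:7][CH2:9]1`. As drawn, from left to right, this step is a 1,3-dipolar cycloaddition of a nitrone to an imine.

The nitrone brings the atoms O7, N1 and C2 to the reaction, and the imine brings N4 and C9. Two bonds form: C2-N4 joins the ring carbon of the nitrone to the imine nitrogen, and O7-C9 joins the nitrone oxygen to the methylene end. C2-N1 drops to a single bond, and N4-C9 drops to a single bond. O7-N1 is drawn as a single bond on both sides of the arrow. At the saddle point the reacting atoms form a ring of five atoms, and the transition state is endo. The product holds a new five-membered ring, fused to the original ring along C2-N1. C2 now bears hydrogen, N1, N4 and a ring methylene group, and it is drawn as a stereocentre. N1 and O7 carry no formal charge.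

Counted from the complex of the two partners: electronic energies, gas phase, geometries from B3LYP-D3(BJ)/def2-SVP throughout. From the separated molecules this step's barrier at B3LYP-D3(BJ)/def2-SVP reads -4.0 kcal/mol: the minus sign means that the saddle point lies below them; they first bind to a complex 13.5 kcal/mol below them, and from that complex the barriers here are counted. The depth of the complex is no sharp number here: in a double-zeta basis close partners borrow each other's basis functions, and that lowers both the complex and the transition state by a few kcal/mol against the separated molecules. Between B3LYP-D3(BJ)/def2-SVP and B3LYP-D3(BJ)/def2-TZVP this step's barrier moves by +2.5 kcal/mol: from 9.5 kcal/mol to 12.0 kcal/mol. That move has a median of +2.4 kcal/mol in its class (53 steps computed alike) and runs from +1.5 kcal/mol to +2.9 kcal/mol in eight of ten: this step lies inside that span. Add the class's median to a barrier at B3LYP-D3(BJ)/def2-SVP: in eight of ten or more of these steps the sum lay within 0.9 kcal/mol of the barrier at B3LYP-D3(BJ)/def2-TZVP; on a next step of the class allow for as much. On this step itself 9.5 kcal/mol with the median added gives 11.9 kcal/mol, 0.1 kcal/mol from the 12.0 kcal/mol at B3LYP-D3(BJ)/def2-TZVP: within that allowance; with nothing added the two barriers lie 2.5 kcal/mol apart; this step is one of the 53 steps counted.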